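Which bonds have to be made and which broken in `C[Se@@:6](=[O:7])[CH2:5]/[CH:4]=[CH:1]/c1ccncc1>>C[Se:6][O:7][C@@H:1](c1ccncc1)[CH:4]=[CH2:5]`? C1-O7 has to form and C5-Se6 has to break. As drawn, from left to right, this step is a [2,3]-sigmatropic rearrangement of an allylic sulfoxide or selenoxide (the Mislow-Evans type).

What is the reactant? It is a selenoxide with three groups on selenium. Se6 carries a methyl group, the doubly bonded oxygen O7 and the methylene carbon C5, and it is drawn as a stereocentre. C5 stands on C4, and C4 is joined to C1 by a double bond drawn trans. C1 bears one hydrogen and a pyridine ring. That ring is six-membered with one nitrogen, and it is attached through the ring carbon opposite the nitrogen.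

Which other bonds change, and between which atoms? There are three. C4-C5 rises to a double bond, C1-C4 drops to a single bond, and Se6-O7 drops to a single bond. The reacting atoms are C1, C4, C5, Se6 and O7, and at the saddle point they form a ring of five atoms. The methyl group on selenium and the pyridine ring stand outside the bonds that change. The new bond C1-O7 joins the oxygen to the carbon at the other end of the three-carbon chain from selenium.

What is new in the product, `[CH2:5]=[CH:4][C@@H:1]([O:7][Se:6]C)c1ccncc1`? It is an isomer of the reactant, with the bond C1-O7 and a terminal double bond C4-C5. C1 now bears O7, the pyridine ring, one hydrogen and the vinyl group, and it is drawn as a stereocentre. Se6 now bears the methyl group and O7.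

Barriers from the reactant at its lowest located minimum, in electronic energy, in the gas phase, on geometries optimised at B3LYP-D3(BJ)/def2-SVP. From B3LYP-D3(BJ)/def2-SVP to ωB97M-V/def2-TZVP this step's barrier goes from 8.4 kcal/mol to 16.6 kcal/mol: by +8.2 kcal/mol. Eight of ten of the 114 steps of its class computed alike show a move between +7.4 kcal/mol and +13.5 kcal/mol, with a median of +12.1 kcal/mol: this step lies inside that span. For a next step of this class computed alike: add the class's median to the barrier at B3LYP-D3(BJ)/def2-SVP and allow for 4.7 kcal/mol: in eight of ten or more of these steps the sum lay that near the barrier at ωB97M-V/def2-TZVP. For this step the sum is 20.5 kcal/mol and the barrier at ωB97M-V/def2-TZVP 16.6 kcal/mol: 3.9 kcal/mol apart, within the allowance; without the median added the miss is 8.2 kcal/mol; this step is one of the 114 steps counted.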